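On seeing `C=[C:3]=[N:1][C:4](C)(N)[O:6]C` and `C=[C:3](/[N:1]=[C:4](\C)N)[O:6]C`, the forecaster thought of a shift of the methoxy group across the nitrogen. The drawn structures set out the task. O6 is bonded to C4 in the reactant, and C4 also bears a methyl group and an amino group. N1 links C4 to C3, and C3 carries a terminal methylene group. In the product O6 sits on C3. C3-O6 forms and C4-O6 breaks. C3-N1 drops to a single bond, and C4-N1 rises to a double bond. The reacting atoms C3, N1, C4 and O6 close a ring of four atoms at the transition state.

The forecaster reasoned that the amino group on C4 would support positive character on that carbon as the bond to oxygen loosens. It reasoned that the carbon-oxygen bond at such a carbon should already be weak and polarized. The forecaster held that C3 would be the site of the cumulated system open to attack by a partly negative oxygen. To the forecaster the transition state would therefore be polar, with a methoxide-like oxygen sliding along a cation-like frame, and no separate ion pair was expected. The forecaster judged that the step would release energy, and it reasoned that a polar four-membered transition state of this kind should cost less than such shifts otherwise would. On the position of the saddle point, the forecaster argued that the energy released would pull it toward the reactant. It reasoned also that the oxygen would have to be shared between both carbons for the ring to close, so it guessed a central transition state. The forecaster expected the oxygen to stand closer to the carbon it leaves than to the carbon it joins.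

The geometry comes before the energies. The starting structure has a C4-O6 distance of 1.42 Å at the reactant end of the path, and the final structure has a C3-O6 distance of 1.37 Å at the product end of the path. Between these ends, the path has a single stage. The calculation gives for the saddle point 1.86 Å for C3-O6 and 1.82 Å for C4-O6 at the transition state. The vibration that carries the system over the top appears as a single imaginary frequency of 521i cm-1, and within it C3-O6 makes up 69% of the stretching of the two forming and breaking bonds in the imaginary mode.

How far have the bonds changed at this point? For this question, bond orders are Wiberg bond orders in the IAO basis and charges are IAO charges, at B3LYP-D3(BJ)/def2-SVP. The calculation gives a bond order of 0.42 for C3-O6 at the transition state and a bond order of 0.48 for C4-O6. For the two bonds to nitrogen it gives a bond order of 1.64 for C3-N1 and a bond order of 1.08 for C4-N1. In terms of progress, C3-O6 stands at 40% of its change in bond order, and C4-O6 stands at 49% of its change in bond order. As a single measure, on average the two forming and breaking bonds stand at 45% of their change in bond order.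

The charges speak to the polar picture. At the start the calculation gives a charge of -0.41 e on O6 at the reactant end of the path, a charge of 0.42 e on C4 and a charge of 0.21 e on C3. At the saddle point it gives a charge of -0.44 e on O6 at the transition state, a charge of 0.41 e on C4 and a charge of 0.30 e on C3.

The energies remain. For them, the level is M06-2X/def2-TZVP//B3LYP-D3(BJ)/def2-SVP in the gas phase and the energies are given in electronic energy, unless something else is named; a barrier is counted from the minimum at the reactant end of the path. The calculation gives a 40.6 kcal/mol barrier in electronic energy above the minimum at the reactant end of the path at M06-2X/def2-TZVP//B3LYP-D3(BJ)/def2-SVP in the gas phase. For the whole step it gives a reaction energy of -18.8 kcal/mol in electronic energy between the minima at the two ends of the path at M06-2X/def2-TZVP//B3LYP-D3(BJ)/def2-SVP in the gas phase.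

The guesses can now be taken one at a time. On the place of the saddle point along the path, the blind forecast that the transition state would be central holds: the saddle point is central. For the bond to the leaving carbon, the blind forecast of 1.85 Å for C4-O6 at the transition state came out 0.03 Å too long, which counts as a hit. For the bond to the receiving carbon, the forecast of 2.05 Å for C3-O6 came out 0.19 Å too long. On the height of the climb, the blind forecast of 28.0 kcal/mol for the barrier in electronic energy above the minimum at the reactant end of the path at M06-2X/def2-TZVP//B3LYP-D3(BJ)/def2-SVP in the gas phase came out 12.6 kcal/mol too low.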